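Take the two partners as drawn, `C[C:1]#[N+:7][S-:8]` and `C/[CH:2]=[N:6]/c1ccccc1`. In the one partner, C1 carries a methyl group and is joined through N7 to S8; N7 bears the formal positive charge and S8 the formal negative charge. In the other partner, C2 carries a methyl group and one hydrogen, and a double bond joins C2 to N6, which carries a phenyl ring. So you have a methyl group on each of the two carbons that must meet, and a phenyl ring on the nitrogen that S8 has to reach.

Written out, the reaction runs `C[C:1]#[N+:7][S-:8].C/[CH:2]=[N:6]/c1ccccc1>>C[C:1]1=[N:7][S:8][N:6](c2ccccc2)[C@@H:2]1C`. As drawn, from left to right, this step is a 1,3-dipolar cycloaddition of a nitrile sulfide to an imine. This way round is computed here as a rival to the other one; whether partners of these two kinds take it in an experiment is not said here.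

Now read the right-hand side. The product holds a five-membered ring. Go round it: C1, N7, S8, N6, C2, and back to C1. Two bonds form, C1-C2 and S8-N6. C1-N7 is drawn as a triple bond on the left and a double bond on the right, and C2-N6 drops to a single bond. N7 still stands between C1 and S8, and S8 now links N7 and N6. The formal charges of the left-hand side are gone from the drawing of the product. C2 is a stereocentre there, with its hydrogen, its methyl group, C1 and N6 around it.

Two matters stay open: the place of the transition state and the order of the two new bonds. You need two conventions for the walk along the path. What follows is electronic energy at B3LYP-D3(BJ)/def2-SVP in the gas phase wherever nothing else is named, with each barrier counted from the complex of the two partners. Bond orders are Wiberg bond orders in the IAO basis.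

Where does the transition state lie? The transition state lies at 33% of the stretch of the path in which the bonds change. Look at C1-C2 and S8-N6 there: at 33% of the stretch of the path in which the bonds change the electronic energy at B3LYP-D3(BJ)/def2-SVP in the gas phase is 20.9 kcal/mol above the complex of the two partners, with C1-C2 at 2.04 Å (bond order 0.40), S8-N6 at 2.70 Å (0.24). How high is that saddle point? The calculation gives a barrier in electronic energy above the complex of the two partners at B3LYP-D3(BJ)/def2-SVP in the gas phase that comes to 20.9 kcal/mol. Beside it stands a barrier in electronic energy above the complex of the two partners at ωB97M-V/def2-TZVP//B3LYP-D3(BJ)/def2-SVP in the gas phase that comes to 26.7 kcal/mol.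

How far have the bond changes come at that point? Judged by how far the bond changes have come at the transition state, 34% on average (under 40% early, over 60% late), the transition state is early; the per cent of the stretch says where it lies on the way, which is another measure. Do the two new bonds change together or one after the other? Along the path C1-C2 changes before S8-N6. Which of them has come further at the saddle point? At the transition state, C1-C2 is further along than S8-N6. And where does each reach the midpoint of its change? C1-C2 reaches half of its change at 36% of the stretch of the path in which the bonds change, and S8-N6 reaches half of its change at 53% of that stretch. The path runs in one stage.

Now take S8 and N6, and C1 and C2, once again: at 98% of the stretch of the path in which the bonds change the electronic energy at B3LYP-D3(BJ)/def2-SVP in the gas phase is 8.0 kcal/mol below the complex of the two partners, with C1-C2 at 1.54 Å (bond order 0.95), S8-N6 at 1.98 Å (0.81). The point at 98% of that stretch is not the path's end: its energy stands 6.3 kcal/mol above the minimum at the product end of the path. The step as a whole has a reaction energy in electronic energy between the minima at the two ends of the path at B3LYP-D3(BJ)/def2-SVP in the gas phase that comes to -14.3 kcal/mol. B3LYP-D3(BJ)/def2-SVP puts this step's reaction energy too high: on the same geometries ωB97M-V/def2-TZVP gives -23.8 kcal/mol.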